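Of the two new bonds in this ring, which one moves first along the path? Take the reaction as drawn: `c1csc([C:2]#[N+:8][O-:9])c1.CO[C:6](C)=[CH2:1]>>CO[C@:6]1(C)[O:9][N:8]=[C:2](c2cccs2)[CH2:1]1`. The step drawn here, read from left to right, is a 1,3-dipolar cycloaddition of a nitrile oxide to an alkene. Partner A is `[O-:9][N+:8]#[C:2]c1cccs1`, which bears C2, N8 and O9, and partner B is `[CH2:1]=[C:6](C)OC`, which bears C1 and C6.

Start with what you can read off the drawing. C2 carries the thiophene ring and is triply bonded to N8, which bears a formal positive charge; O9, on N8, bears a formal negative charge. In partner B, C1 is a methylene end, doubly bonded to C6, and C6 carries a methoxy group and a methyl group. Two bonds form, C2-C1 and O9-C6, and they close a ring of five atoms in the product. C1-C6 drops to a single bond, and C2-N8 drops to a double bond. So the open questions are these: do the two new bonds grow at one pace, and which partner gives electrons?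

Go to the saddle point. The optimised structure has lengths of 2.22 Å for C2-C1 and 2.62 Å for O9-C6 at the transition state, and the path ends with C2-C1 measuring 1.51 Å at the product end of the path and O9-C6 measuring 1.45 Å. How far has each bond come? Here the charges are IAO charges and the bond orders are of Wiberg's kind, in the IAO basis, at B3LYP-D3(BJ)/def2-SVP. The calculation finds C2-C1 with a bond order of 0.28 at the transition state and O9-C6 with a bond order of 0.13. The two forming bonds have made 21% of their change in bond order on average. Where does that place the saddle point? The transition state is early. The path runs in one stage. And the sequence you were asked about? Along the path C2-C1 changes before O9-C6.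

Now, who gives electrons? Partner B has given up 0.13 e of charge at the transition state.

How high is the climb? Note the convention: unless something else is named, barriers are counted from the separated molecules and given in electronic energy, in the gas phase, at PBE0-D3(BJ)/def2-SVP//B3LYP-D3(BJ)/def2-SVP. You have to get over a barrier of 10.5 kcal/mol at PBE0-D3(BJ)/def2-SVP//B3LYP-D3(BJ)/def2-SVP in the gas phase, in electronic energy, above the separated molecules. What does bending each partner into shape cost? The electronic distortion energy of partner A at B3LYP-D3(BJ)/def2-SVP in the gas phase, 16.8 kcal/mol, is larger than that of partner B, 8.1 kcal/mol.

And where does the step end? The path finishes with a reaction energy of -52.4 kcal/mol at PBE0-D3(BJ)/def2-SVP//B3LYP-D3(BJ)/def2-SVP in the gas phase, in electronic energy, between the separate, relaxed molecules of the two sides.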